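In `C[C:1]1=[CH:2]C=[C:8](C(=O)C(F)(F)F)[CH2:6][CH2:10]1.[CH2:4]=[CH2:9]>>C[c:1]1[cH:2]c[c:8](C(=O)C(F)(F)F)[cH:6][cH:10]1.[CH3:4][CH3:9]`, the bonds that have to be made are H6-C4 and H10-C9, and those that have to be broken are H6-C6 and C10-H10. The step drawn here, read from left to right, is a transfer of two hydrogens from a dihydroarene to an alkene, drawn as one step.

The molecule on the left, `C[C:1]1=[CH:2]C=[C:8](C(=O)C(F)(F)F)[CH2:6][CH2:10]1`, is a cyclohexadiene: a six-membered carbon ring with two double bonds in conjugation. One of these double bonds joins C1 to C2; the other joins C8 to the unlabelled ring carbon next to C2. C1 bears a methyl group. C8 bears a trifluoroacetyl group, attached through its carbonyl carbon. C6 and C10 are the two methylene carbons of the ring and are bonded to each other, with C6 also bonded to C8 and C10 also bonded to C1. H6 is one of the two hydrogens on C6, and H10 is one of the two on C10. The partner `[CH2:4]=[CH2:9]` is ethene, in which C4 and C9 are joined by a double bond and carry only hydrogens. H6 passes from C6 to C4, and H10 passes from C10 to C9. On the product side, the ethene has become ethane, `[CH3:4][CH3:9]`, and C4-C9 drops to a single bond. The ring has become the benzene ring of `C[c:1]1[cH:2]c[c:8](C(=O)C(F)(F)F)[cH:6][cH:10]1`, in which C1 and C8 stand para to each other. C6-C10, C6-C8 and C10-C1, all drawn single in the cyclohexadiene, gain double-bond character in that ring.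

The two levels differ in how the energy is computed, not in the structures: the geometries are those of B3LYP-D3(BJ)/def2-SVP; the energies are electronic, in the gas phase; by reaction energy is meant the difference between the separate, relaxed molecules of the two sides. At M06-2X/def2-TZVP this step's reaction energy is -36.0 kcal/mol; at ωB97M-V/def2-TZVP it is -35.5 kcal/mol: a shift of +0.5 kcal/mol. In this class, with 50 steps counted, the shift has its median at +0.6 kcal/mol; +0.4 kcal/mol to +0.9 kcal/mol holds eight of ten; among those counted, this step lies inside that span. Given a further step of the class, add 0.6 kcal/mol to the value at M06-2X/def2-TZVP, and the result estimates that step's reaction energy at ωB97M-V/def2-TZVP, usually to within 0.3 kcal/mol, as far as that span reaches from the median; the margin tells how well the one level can stand in for the other in this class, not how accurate either is. Worked on this step, -36.0 kcal/mol plus 0.6 kcal/mol makes -35.4 kcal/mol, where ωB97M-V/def2-TZVP gives -35.5 kcal/mol, a gap of 0.1 kcal/mol, inside the margin; without the median shift the two values lie 0.5 kcal/mol apart.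

How often such an estimate holds was counted on some computed cases of the class; for further cases it may hold less often.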